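Start with the groups, and keep the drawing in front of you: `Fc1cccc([C:4]#[N+:6][O-:8])c1.C/[CH:9]=[CH:2]/C=O>>C[C@@H:9]1[C:4](c2cccc(F)c2)=[N:6][O:8][C@H:2]1C=O`. What sits on C4? A phenyl ring, joined directly to C4, with a fluorine at the meta position of that ring. C4 has one other neighbour, N6, and N6 in turn carries O8, a terminal oxygen. As drawn, C4-N6 is a triple bond, N6 bears a formal plus and O8 a formal minus. That is the whole of `[O-][N+]#Cc1cccc(F)c1`.

Now turn to the partner, `C/[CH:9]=[CH:2]/C=O`. What sits on its two alkene carbons? C9 bears a methyl group and one hydrogen. C2 bears a formyl group and one hydrogen, which makes this molecule an aldehyde with its carbonyl carbon right next to a reacting atom. The methyl and formyl groups are drawn trans across C9-C2.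

As drawn, from left to right, this step is a 1,3-dipolar cycloaddition of a nitrile oxide to an alkene.

Which atoms meet? Two bonds form. C4-C9 joins the carbon that bears the aryl ring to the carbon that bears the methyl group. O8-C2 joins the terminal oxygen to the carbon that bears the formyl group. C9-C2 drops to a single bond, and C4-N6 drops to a double bond. Does anything leave? No: every atom of both partners is still there in the product, `C[C@@H:9]1[C:4](c2cccc(F)c2)=[N:6][O:8][C@H:2]1C=O`, and the formal charges on N6 and O8 are gone from the drawing.

What does that product look like? C9, C4, N6, O8 and C2 now make up a five-membered ring. The aryl ring stays on C4, which is now a ring carbon double-bonded to N6. The methyl group stays on C9 and the formyl group on C2, and both of these carbons are drawn as stereocentres, each still carrying its one hydrogen. O8 now links N6 and C2.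

And on the way there? At the saddle point the reacting atoms form a ring of five atoms, and the formyl group's carbonyl is s-cis to the reacting C9-C2 double bond.

Counted from the complex of the two partners, the energies are electronic, at B3LYP-D3(BJ)/def2-SVP in the gas phase; how far a bond has come is measured by the share made of its change in Wiberg bond order from end to end of the path. The barrier comes to 16.1 kcal/mol, the reaction energy to -29.6 kcal/mol. The saddle point in numbers: C4-C9 2.14 Å (bond order 0.34) and O8-C2 2.38 Å (bond order 0.19). The 1,461 steps of its class, computed alike, have a median of 26% for how far the two forming bonds have come at the saddle point, and eight of ten lie between 21% and 31%; here it is 27% on the mean: this step lies inside that span. Up to a reaction energy of -34.6 kcal/mol, their median, these steps make up the more downhill half, with saddle points at a median of 24%; the other half at 29%: in this class the bonds have come less far at the saddle points of the more downhill steps; this step is of the less downhill half. The 87 classes computed alike, cut in three by their median reaction energies: in the most downhill third (-107.9 kcal/mol to -31.5 kcal/mol) the classes' saddle points lie at a median of 27%, in the middle third at 39%, in the third at the uphill end (-9.5 kcal/mol to +39.7 kcal/mol) at 51%; this step's class, at -34.6 kcal/mol, is of the first third; for related steps textbooks know this direction, the more downhill the earlier the saddle point, as the Hammond postulate. Eight of ten or more of the steps of this step's class keep within 5 points of its median; allow for as much on a next step of the class; less far the more downhill that next step is. For steps of this kind the more reliable ωB97M-V/def2-TZVP puts the reaction energy about 10 kcal/mol lower than B3LYP-D3(BJ)/def2-SVP does, which would make it about -40 kcal/mol for this step. At ωB97M-V/def2-TZVP the median reaction energy for this step's class would be about -45 kcal/mol in place of -34.6 kcal/mol.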